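`CC(C)([N+](=O)[O-])[C:2]#[CH:8].C[S:5][OH:7]>>CC(C)([N+](=O)[O-])[C:2](=[CH2:8])[S@@:5](C)=[O:7]`

`CCC(C)(C)[C:2]#[CH:8].C[S:5][OH:7]>>CCC(C)(C)[C:2](=[CH2:8])[S@:5](C)=[O:7]`

Each of the two reactions drawn here, read from left to right, is a syn addition of a sulfenic acid to an alkyne over five centres, giving the vinyl sulfoxide.

One group differs between the two structures: the nitro member carries a nitro group where the ethyl member carries an ethyl group. Everything else in the drawings is shared. Each alkyne is terminal: C8 holds a hydrogen, and C2 holds a carbon bearing two methyl groups and the varied group. The varied group stands on that carbon, one atom away from C2, and is bonded to neither alkyne carbon. The partner in both reactions is the same small sulfenic acid: sulfur S5 bears a methyl group and the oxygen O7, and O7 bears the hydrogen H7. Two bonds form and one breaks. C8-H7 forms, C2-S5 forms, and O7-H7 breaks, so H7 ends up on C8 and S5 ends up on C2. C8-C2, triple in the alkyne, is double in the product, and S5-O7 goes from single to double. Each product is a vinyl sulfoxide: C8 is a terminal methylene end, and C2 carries the sulfoxide sulfur S5, with its methyl group and O7, beside the carbon with the varied group.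

For either member a barrier is the height above the separated molecules; the geometries come from the gas phase for both media; all barriers here are electronic energies from one level, B3LYP-D3(BJ)/def2-SVP; gaps of 1.0 kcal/mol or less are left uncalled. In the gas phase the calculation gives 2.2 kcal/mol for the nitro member and 6.5 kcal/mol for the ethyl member: the nitro member has the lower barrier, by 4.3 kcal/mol. In a conductor-like polarizable continuum model of toluene the barrier is 4.9 kcal/mol for the nitro member and 8.1 kcal/mol for the ethyl member, a gap of 3.2 kcal/mol with the nitro member as the lower. Set against the gas phase, the conductor-like model of toluene moves the nitro member's barrier by +2.7 kcal/mol and the ethyl member's by +1.6 kcal/mol; the gap, the ethyl member's barrier less the nitro member's, goes from +4.3 kcal/mol to +3.2 kcal/mol: a move of 1.1 kcal/mol. Among 274 counted pairs that 197 reactions of the class form, the same change of medium moves a barrier by 1.8 kcal/mol in the median and a pair's gap by 0.2 kcal/mol, sizes without sign; eight of ten gaps move by 0.4 kcal/mol or less; taken over the 119 pairs whose gap is called in the gas phase: the same order in the conductor-like model of toluene in 111, the other order in none, too close to call in 8; this pair is among those counted. Where a further pair of the class comes in, what the gap is in the gas phase serves as the estimate in the conductor-like model of toluene, and eight of ten stay within 0.4 kcal/mol of that; the barriers themselves move at least twice as far: 1.8 kcal/mol in the median against 0.2 kcal/mol; these numbers are on the change of medium alone, not on how true the continuum model is. With 1.1 kcal/mol, the move of this pair's gap lies beyond the allowance of 0.4 kcal/mol; the order of the two holds, with the nitro member the lower in the gas phase as in the conductor-like model of toluene.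

How often such an estimate holds was counted on some computed cases of the class; for further cases it may hold less often.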